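`CN(C)C(=O)[C:5]1=[CH:6][C@H:7](C)[O:8][C:2](=O)[CH2:9]1`

Let us start with the ring on the board and see what sits on each reacting atom. C5 carries the dimethylamide group and is double-bonded to C6, which holds one hydrogen. C7 carries a methyl group and is bonded to the ring oxygen O8. C2 carries a doubly bonded oxygen and stands between O8 and the methylene carbon C9, and C9 is bonded to C5, which gives a six-membered ring. Here is the step as we draw it: `CN(C)C(=O)[C:5]1=[CH:6][C@H:7](C)[O:8][C:2](=O)[CH2:9]1>>CN(C)C(=O)[C:5](/[CH:6]=[CH:7]\C)=[CH2:9].O=[C:2]=[O:8]`.

The step drawn here, read from left to right, is a retro-hetero-Diels-Alder loss of carbon dioxide from a 3,6-dihydro-2-pyranone to a diene.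

Reading across the arrow, C9-C2 breaks and C7-O8 breaks. C9-C5 rises to a double bond, C6-C7 rises to a double bond, and O8-C2 rises to a double bond, while C5-C6 drops to a single bond. The saddle point and the minima on both sides are optimised at B3LYP-D3(BJ)/def2-SVP, and every other level is a single point on those geometries. How high is this saddle point at each level? What does the reaction energy come to at each? How far does each level stand from the geometry's own?

Unless something else is named, an energy here is an electronic energy at B3LYP-D3(BJ)/def2-SVP in the gas phase, and a barrier is counted from the reactant at its lowest located minimum. For our saddle point, the calculation has a barrier of 40.4 kcal/mol in electronic energy above the reactant at its lowest located minimum at B3LYP-D3(BJ)/def2-SVP in the gas phase. Beside it we write a barrier of 41.6 kcal/mol in electronic energy above the reactant at its lowest located minimum at B3LYP/6-31G(d)//B3LYP-D3(BJ)/def2-SVP in the gas phase. The next entry on the board is a barrier of 39.6 kcal/mol in electronic energy above the reactant at its lowest located minimum at B3LYP-D3(BJ)/6-31G(d)//B3LYP-D3(BJ)/def2-SVP in the gas phase. Turning to the other functional name on our list, we have a barrier of 50.9 kcal/mol in electronic energy above the reactant at its lowest located minimum at M06-2X/6-31G(d)//B3LYP-D3(BJ)/def2-SVP in the gas phase. The last entry is a barrier of 48.9 kcal/mol in electronic energy above the reactant at its lowest located minimum at M06-2X/def2-TZVP//B3LYP-D3(BJ)/def2-SVP in the gas phase.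

Now the other end of the step, with the levels in the same order. We begin with a reaction energy in electronic energy between the separate, relaxed molecules of the two sides at B3LYP-D3(BJ)/def2-SVP in the gas phase that comes to 4.5 kcal/mol. Then comes a reaction energy in electronic energy between the separate, relaxed molecules of the two sides at B3LYP/6-31G(d)//B3LYP-D3(BJ)/def2-SVP in the gas phase that comes to 2.8 kcal/mol. The third entry is a reaction energy in electronic energy between the separate, relaxed molecules of the two sides at B3LYP-D3(BJ)/6-31G(d)//B3LYP-D3(BJ)/def2-SVP in the gas phase that comes to 5.6 kcal/mol. The fourth is a reaction energy in electronic energy between the separate, relaxed molecules of the two sides at M06-2X/6-31G(d)//B3LYP-D3(BJ)/def2-SVP in the gas phase that comes to 10.4 kcal/mol. We close this column with a reaction energy in electronic energy between the separate, relaxed molecules of the two sides at M06-2X/def2-TZVP//B3LYP-D3(BJ)/def2-SVP in the gas phase that comes to 4.2 kcal/mol.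

Back to the saddle point, where we take the differences one level at a time. For the first single-point level, set against B3LYP-D3(BJ)/def2-SVP, B3LYP/6-31G(d)//B3LYP-D3(BJ)/def2-SVP raises the barrier, counted from the reactant at its lowest located minimum, by 1.2 kcal/mol, both in electronic energy in the gas phase. For the second, set against B3LYP-D3(BJ)/def2-SVP, B3LYP-D3(BJ)/6-31G(d)//B3LYP-D3(BJ)/def2-SVP moves the barrier, counted from the reactant at its lowest located minimum, by 0.9 kcal/mol, which counts as about the same, both in electronic energy in the gas phase. For the third, set against B3LYP-D3(BJ)/def2-SVP, M06-2X/6-31G(d)//B3LYP-D3(BJ)/def2-SVP raises the barrier, counted from the reactant at its lowest located minimum, by 10.5 kcal/mol, both in electronic energy in the gas phase. For the fourth, set against B3LYP-D3(BJ)/def2-SVP, M06-2X/def2-TZVP//B3LYP-D3(BJ)/def2-SVP raises the barrier, counted from the reactant at its lowest located minimum, by 8.5 kcal/mol, both in electronic energy in the gas phase.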